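A: Start with the bonds. In `C1COC([C@H:4]([O:2][CH:8]=[CH2:3])[CH:9]=[CH2:6])O1` the new bond is C3-C6, joining the two terminal methylene carbons. The bond O2-C4 breaks.

B: And the four bonds between those two?

A: Read them off the drawings. C8-O2 rises to a double bond, and the vinyl ether oxygen ends as an aldehyde oxygen. C4-C9 rises to a double bond. C3-C8 drops to a single bond, and C9-C6 drops to a single bond. The product is `O=CCC/C=C\C1OCCO1`.

B: The dioxolane ring on the carbon next to C4?

A: It is drawn the same on both sides of the arrow. None of its bonds takes part.

B: What do the reacting atoms look like at the saddle point?

A: O2, C8, C3, C6, C9 and C4 form a ring of six atoms there, and its shape is a boat.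

B: Then my questions. How high is the barrier? How does that number differ once another level is put on the same optimised structures? What does the dispersion term do to it?

A: The convention comes before any energy: the level is B3LYP-D3(BJ)/def2-SVP in the gas phase and the energies are given in electronic energy, unless something else is named; a barrier is counted from the reactant at its lowest located minimum.

B: Good. The barriers, one level after another.

A: For this saddle point, keeping the structures of the saddle point and of the minima on both sides as B3LYP-D3(BJ)/def2-SVP gave them, the barrier in electronic energy above the reactant at its lowest located minimum in the gas phase is 28.5 kcal/mol at B3LYP-D3(BJ)/def2-SVP, 32.1 kcal/mol at B3LYP/def2-SVP and 36.3 kcal/mol at M06-2X/6-31G(d).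

B: Does the energy of the whole step vary as well?

A: At the geometry's own level the calculation finds a reaction energy of -18.1 kcal/mol in electronic energy between the separate, relaxed molecules of the two sides at B3LYP-D3(BJ)/def2-SVP in the gas phase. The same name minus its dispersion term yields a reaction energy of -16.8 kcal/mol in electronic energy between the separate, relaxed molecules of the two sides at B3LYP/def2-SVP//B3LYP-D3(BJ)/def2-SVP in the gas phase. The third level has a reaction energy of -17.3 kcal/mol in electronic energy between the separate, relaxed molecules of the two sides at M06-2X/6-31G(d)//B3LYP-D3(BJ)/def2-SVP in the gas phase.

B: Now the shifts of the barrier against the geometry's own level, in the same order.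

A: For the dispersion term, at B3LYP-D3(BJ)/def2-SVP, in electronic energy, the D3(BJ) dispersion term lowers the barrier, counted from the reactant at its lowest located minimum, by 3.6 kcal/mol.

B: And the third level?

A: For that one, going from B3LYP-D3(BJ)/def2-SVP to M06-2X/6-31G(d)//B3LYP-D3(BJ)/def2-SVP, in electronic energy in the gas phase, raises the barrier, counted from the reactant at its lowest located minimum, by 7.8 kcal/mol.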